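The groups at the reacting atoms can be read from the reaction as drawn, `C/[N+:2]([O-:7])=[CH:1]/C#N.C1[CH:8]=[CH:6]1>>C[N:2]1[O:7][C@H:6]2C[C@H:8]2[C@@H:1]1C#N`. The step drawn here, read from left to right, is a 1,3-dipolar cycloaddition of a nitrone to an alkene. In the nitrone `C/[N+:2]([O-:7])=[CH:1]/C#N`, N2 carries a methyl group and a formal positive charge, and it is bonded to O7, which carries a formal negative charge. N2 is doubly bonded to C1, and C1 bears one hydrogen and a cyano group. The alkene `C1[CH:8]=[CH:6]1` is cyclopropene: C6 and C8 are joined by the double bond, each bears one hydrogen, and both are bonded to the unlabelled methylene carbon of a ring of three carbons. As drawn, C6 and C8 are equivalent, whereas the nitrone offers two different ends, the carbon C1 and the oxygen O7. Two bonds form: C1-C8 joins the carbon end of the nitrone to one alkene carbon, and O7-C6 joins the oxygen end to the other. C1-N2 drops to a single bond, and C8-C6 drops to a single bond. N2-O7 is drawn as a single bond on both sides of the arrow. At the saddle point the reacting atoms C1, N2, O7, C6 and C8 form a ring of five atoms, and the transition state is endo. The product `C[N:2]1[O:7][C@H:6]2C[C@H:8]2[C@@H:1]1C#N` holds a new five-membered ring of N2, O7, C6, C8 and C1, which shares C8-C6 with the ring of three carbons. It carries no formal charges, and C1, C6 and C8 are drawn as stereocentres. Barriers from the separated molecules, in electronic energy, in the gas phase, on geometries optimised at B3LYP-D3(BJ)/def2-SVP. The barrier of this step: 3.6 kcal/mol at B3LYP-D3(BJ)/def2-SVP; 7.3 kcal/mol at B3LYP-D3(BJ)/def2-TZVP; the move, +3.7 kcal/mol. For that change the class's median is +5.5 kcal/mol over 299 steps computed alike; eight of ten lie between +4.3 kcal/mol and +6.6 kcal/mol; this step lies under the lower end of that span. What to allow for on a next step of this class computed alike: 1.2 kcal/mol around the barrier at B3LYP-D3(BJ)/def2-SVP with the class's median added, as in eight of ten or more of these steps. For this step the sum did not come within the allowance: 9.1 kcal/mol, 1.8 kcal/mol from its barrier at B3LYP-D3(BJ)/def2-TZVP.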